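Look at the drawing, `C/[CH:1]=[N:6]\C[C@@H:7](C)[O:8]O>>C[C@@H:1]([N:6]1C[C@H:7]1C)[O:8]O`, and read off what sits at the reacting atoms: C1 carries a methyl group and one hydrogen, and C7 carries a methyl group, one hydrogen and, through O8, a hydroperoxy group. A carbon-nitrogen bond forms, a carbon-oxygen bond forms, a carbon-oxygen bond breaks and a carbon-nitrogen double bond becomes a single bond: this pattern the step shares with the other members of its class, steps that start from one molecule, all from a public data set, all recomputed alike. The class takes in which changing bonds share an atom and leaves out all else in a structure; in size the members go up to 9 non-hydrogen atoms.

What is the reactant, then? You are looking at an open-chain imine that also holds a hydroperoxide: C1 is double-bonded to N6, and a methylene group links N6 to C7, the carbon that holds O8. Which bonds change? C7-O8 breaks and C1-O8 forms, and the hydroperoxy group passes from C7 to C1. C7-N6 forms, and C1-N6 drops to a single bond. Where do these changes meet? At the saddle point, C1, N6, C7 and O8 form a ring of four atoms. And what is new in the product? You now have an aziridine, a three-membered ring of N6, the methylene carbon and C7, and N6 bears C1 as its side chain, with C1 now holding the methyl group, one hydrogen and O8.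

Barriers from the minimum at the reactant end of the path, in electronic energy, in the gas phase, on geometries optimised at B3LYP-D3(BJ)/def2-SVP. This step's barrier reads 75.1 kcal/mol at M06-2X/def2-TZVP and 71.4 kcal/mol at ωB97M-V/def2-TZVP, a move by -3.7 kcal/mol. That move has a median of -2.6 kcal/mol in its class (74 steps computed alike) and runs from -3.7 kcal/mol to -1.8 kcal/mol in eight of ten: this step lies at the lower edge of that span. Take the barrier at M06-2X/def2-TZVP of a next step computed alike and add the median of its class; the barrier at ωB97M-V/def2-TZVP should lie within 1.1 kcal/mol of that: in the class itself that held for eight of ten or more of the steps. With nothing added this step's barrier at M06-2X/def2-TZVP lies 3.7 kcal/mol from the one at ωB97M-V/def2-TZVP; the class's median brings it to 72.5 kcal/mol, which is 1.1 kcal/mol off: within the allowance. This step is itself among the 74 steps counted.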